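The question is how far along its path the saddle point of `C[C@@:6]1(N2CCCC2)[CH:4]=[CH:2][CH2:7]1>>C/[C:6](N1CCCC1)=[CH:4]/[CH:2]=[CH2:7]` lies, and where that places this step among the others of its class.

C6-C7 has to break, and no bond forms between a new pair of atoms. C6-C4 rises to a double bond. C2-C7 rises to a double bond. C4-C2 drops to a single bond. These are all the bonds that change, and all of them lie among the four atoms C2, C4, C6 and C7.

As drawn, from left to right, this step is an electrocyclic ring opening of a cyclobutene.

The reactant, `C[C@@:6]1(N2CCCC2)[CH:4]=[CH:2][CH2:7]1`, holds a four-membered ring of C6, C4, C2 and C7, and the double bond of that ring joins C4 to C2. C6 carries no hydrogen: its four bonds go to C4, to C7, to a methyl group and to the nitrogen of a pyrrolidine ring. C7 is a methylene group bonded to C2 and C6. C4 and C2 carry one hydrogen each and no other group. The two ends of the breaking bond therefore differ as drawn: C6 bears both substituents of the molecule, and C7 bears hydrogens alone.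

Read along the chain, the four atoms run C6, C4, C2, C7 in both structures. The reactant has C6-C7 as the link between the ends of this chain, and the product has its ends unbonded. The product, `C/[C:6](N1CCCC1)=[CH:4]/[CH:2]=[CH2:7]`, is an open-chain diene. C7 is its terminal methylene group, double-bonded to C2, a single bond joins C2 to C4, and a double bond joins C4 to C6. The methyl group and the pyrrolidine nitrogen stay on C6, which now stands at the other end of the diene, with the nitrogen bonded directly to a carbon of the double bond. The five-membered pyrrolidine ring is the same in both structures.

The remaining question concerns the place of the saddle point on the path between these two structures.

How far a bond has come means the share that it has made of its change in Wiberg bond order between the path's two ends; energies are electronic, at B3LYP-D3(BJ)/def2-SVP, in the gas phase, counted from the minimum at the reactant end of the path. The step has a barrier of 28.5 kcal/mol and a reaction energy of -16.9 kcal/mol. At the saddle point C6-C7 measures 2.23 Å (bond order 0.50). 50%: so far the breaking bond has come at the saddle point; over 210 steps of the class, computed alike, the median is 45%, and the middle eight tenths run from 41% to 49%: this step lies at the upper edge of that span, within a point of its end. These steps split at their median reaction energy, -9.5 kcal/mol: the more downhill half has its saddle points at a median of 46%, the other half at 43%: 3 points apart, the more downhill half the further along, but step by step no tie bears it out (a correlation of +0.08 between reaction energy and progress): in this class the two halves do not part clearly; this step is of the more downhill half. Its class beside two others computed alike, in the order of their median reaction energies; each gives that median and the median of how far the bonds have come at the saddle points: a 1,3-dipolar cycloaddition of a nitrile sulfide to an alkene, 410 steps: -33.6 kcal/mol, 27%; a [3,3]-sigmatropic rearrangement of an allylic imidate to an amide (the Overman type), 90 steps: -19.1 kcal/mol, 45%; this step's class, 210 steps: -9.5 kcal/mol, 45%. Within 4 points of the median of this step's class: there lie eight of ten or more of its steps, and so much a next step of the class has to allow for. At the more reliable ωB97M-V/def2-TZVP the median reaction energy for the 1,3-dipolar cycloaddition of a nitrile sulfide to an alkene would be about -44 kcal/mol in place of -33.6 kcal/mol.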